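The question asks, for `[BH3-:9][NH3+:6].c1cc(C[CH:3]=[O:7])ccn1>>[BH2:9][NH2:6].c1cc(C[CH2:3][OH:7])ccn1`, which bonds change and how high the barrier of this step is. Two bonds are made: H6-O7 forms and H9-C3 forms. Two bonds are broken: H6-N6 breaks and B9-H9 breaks. In the same step C3-O7 drops to a single bond.

On the left stands `[BH3-:9][NH3+:6]`, ammonia borane, with boron B9 joined directly to nitrogen N6. It is drawn with a formal negative charge on B9 and a formal positive charge on N6. B9 carries three hydrogens, and H9 is one of them; N6 carries three hydrogens, and H6 is one of them. Its partner is `c1cc(C[CH:3]=[O:7])ccn1`, an aldehyde. C3 is the carbonyl carbon, double-bonded to O7, and it carries one hydrogen and a methylene group. That methylene group links C3 to a six-membered ring of five carbons and one nitrogen, at the ring carbon para to the ring nitrogen.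

Each of the two hydrogens passes to a different atom of the aldehyde group: H6 passes from N6 to O7, and H9 passes from B9 to C3. The product `c1cc(C[CH2:3][OH:7])ccn1` is an alcohol, with the former H9 on C3 and the former H6 on O7. Its six-membered ring and methylene group are drawn unchanged. The other product, `[BH2:9][NH2:6]`, keeps B9 joined to N6, each now with two hydrogens and no formal charge as drawn. What remains is the height of the barrier for this transfer.

Energies are electronic, at B3LYP-D3(BJ)/def2-SVP; the barrier is counted from the complex of the two partners; each number in a solvent rests on single points at the gas-phase geometries and is set against the gas phase; 0.5 kcal/mol or less counts as about the same. For the step as drawn, the calculation finds a barrier of 8.6 kcal/mol in the gas phase. With the conductor-like model, acetonitrile raises the barrier by 4.2 kcal/mol; toluene raises it by 2.3 kcal/mol. With SMD, acetonitrile raises the barrier by 6.0 kcal/mol; toluene raises it by 2.7 kcal/mol. The two continuum models part most for acetonitrile: SMD gives a barrier 1.8 kcal/mol higher than the conductor-like model. By charge is meant the IAO charge. The named atoms are B9, N6, H6 and H9 of ammonia borane and C3 and O7 of the aldehyde group; at them H6-N6 and B9-H9 break, H6-O7 and H9-C3 form, and C3-O7 drops to a single bond. The named atoms bear 0.12 e less charge, whatever its sign, at the transition state than at the reactant end of the path. In every 100 steps computed alike whose named atoms bear over 0.10 e less charge, signs aside, at the transition state, acetonitrile in the conductor-like model lowers the barrier in 30, raises it in 35 and leaves it about the same in 35: this step belongs to the 35 with the higher barrier; in SMD acetonitrile raises this step's barrier.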